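Question: how does the computed barrier of the fragmentation `C[CH:5]([C:3](O)=[O:6])[CH:4](N)[OH:7]>>C[CH:5]=[C:3](O)[OH:6].N[CH:4]=[O:7]` differ among the levels applied to its saddle point?

Answer. Start with the reactant `C[CH:5]([C:3](O)=[O:6])[CH:4](N)[OH:7]`. C5 carries a methyl group and is bonded to two carbons: C3, the carbon of the carboxylic acid group with its carbonyl oxygen O6, and C4, which bears an amino group and the hydroxyl oxygen O7 with its hydrogen H7. The products are `C[CH:5]=[C:3](O)[OH:6]` and `N[CH:4]=[O:7]`, so the molecule splits between C5 and C4. Read bond by bond: O6-H7 forms, H7-O7 breaks and C5-C4 breaks. C4-O7 rises to a double bond, C3-C5 rises to a double bond, and C3-O6 drops to a single bond. The atoms H7, O7, C4, C5, C3 and O6 are the ones involved, and at the saddle point the reacting atoms form a ring of six atoms.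

How high is the barrier of this hydrogen transfer with carbon-carbon cleavage, and by how much does the number differ when other levels are applied as single points to the optimised saddle point and minima? For the convention, the level is B3LYP-D3(BJ)/def2-SVP in the gas phase and the energies are given in electronic energy, unless something else is named; a barrier is counted from the minimum at the reactant end of the path.

The shifts come before the barriers themselves. What does the dispersion term do? According to the calculation, at B3LYP-D3(BJ)/def2-SVP, in electronic energy, the D3(BJ) dispersion term moves the barrier, counted from the minimum at the reactant end of the path, by 0.6 kcal/mol, which counts as about the same. What does the next level do? Here, in electronic energy in the gas phase, the change from B3LYP-D3(BJ)/def2-SVP to M06-2X/def2-TZVP//B3LYP-D3(BJ)/def2-SVP raises the barrier, counted from the minimum at the reactant end of the path, by 5.3 kcal/mol. For the remaining level, in electronic energy in the gas phase, the change from B3LYP-D3(BJ)/def2-SVP to ωB97M-V/def2-TZVP//B3LYP-D3(BJ)/def2-SVP raises the barrier, counted from the minimum at the reactant end of the path, by 7.4 kcal/mol.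

Now the barriers, in that order of levels. The geometry's own level yields a barrier in electronic energy above the minimum at the reactant end of the path at B3LYP-D3(BJ)/def2-SVP in the gas phase that comes to 25.8 kcal/mol. Leaving the dispersion term out, one finds a barrier in electronic energy above the minimum at the reactant end of the path at B3LYP/def2-SVP//B3LYP-D3(BJ)/def2-SVP in the gas phase that comes to 26.3 kcal/mol. The next single points return a barrier in electronic energy above the minimum at the reactant end of the path at M06-2X/def2-TZVP//B3LYP-D3(BJ)/def2-SVP in the gas phase that comes to 31.0 kcal/mol. The final entry is a barrier in electronic energy above the minimum at the reactant end of the path at ωB97M-V/def2-TZVP//B3LYP-D3(BJ)/def2-SVP in the gas phase that comes to 33.1 kcal/mol.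

What does the step cost between its two end minima? The geometry's own level has a 10.9 kcal/mol reaction energy in electronic energy between the minima at the two ends of the path at B3LYP-D3(BJ)/def2-SVP in the gas phase. Computed with the dispersion term left out, the step has a 9.0 kcal/mol reaction energy in electronic energy between the minima at the two ends of the path at B3LYP/def2-SVP//B3LYP-D3(BJ)/def2-SVP in the gas phase. Then comes a 13.5 kcal/mol reaction energy in electronic energy between the minima at the two ends of the path at M06-2X/def2-TZVP//B3LYP-D3(BJ)/def2-SVP in the gas phase. The series closes with a 14.6 kcal/mol reaction energy in electronic energy between the minima at the two ends of the path at ωB97M-V/def2-TZVP//B3LYP-D3(BJ)/def2-SVP in the gas phase.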